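The turning bond comes first. It is a single bond between aromatic rings, and I find one in each drawing. I take `C1C[C@H](CC[C@@H]1OC)NC(=O)c1n[cH:8][c:3]2[c:6](-[c:2]3[c:7](ccc[cH:9]3)[O:4]C)[cH:1]ccc2c1O`, case A, and I mark C2-C6 as the bond that turns. I take `n1c2[c:18]([c:14]([cH:11]cc2)-[c:16]2[c:12](OC)c(OC)c(c[cH:13]2)OC)[o:15]c1-c1ccc2c(c1)[nH]cc2`, case B, and I mark C14-C16. In each the step is a rotation around the bond linking two aromatic rings, through the plane. I want every figure from one source. The neural network potential OrbMol v2 yielded both energies and geometries. Now I read the atoms that flank each bond. Around C2-C6 of case A, C3 belongs to a fused ring, C1 bears a hydrogen, C7 bears a methoxy group and C9 bears a hydrogen. Around C14-C16 of case B, C12 bears a methoxy group, C13 bears a hydrogen, C18 belongs to a fused ring and C11 bears a hydrogen. The pattern is alike: each bond has a methoxy group on one ring, a fused ring on the other, and hydrogens on the remaining flanks. The difference sits at the fused edge. In case A the neighbour of C3 is a ring carbon bearing H8. In case B the neighbour of C18 is O15, a ring oxygen. I look further out too. These molecules differ in more than the groups beside the axis. Case A carries an amide, a hydroxyl group and a cyclohexane ring with its own methoxy group. Case B carries an indole on its oxazole ring and further methoxy groups on its benzene ring. I note my labels. In case A the methoxy oxygen is O4 on C7, with H1 on C1 and H9 on C9. In case B I track H13 on C13.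

Now I push case A through the plane. At the transition state C7 of case A faces C1 and C9 faces C3. The angle between the two ring planes of case A reads 13° at the transition state, against about 70° in the first minimum and about 70° in the second minimum. The torsion C7-C2-C6-C3 of case A is 163° at the saddle point. I follow the methoxy edge. On the edge where C7 of case A faces C1, the closest contact at the saddle point is O4···H1 at 1.98 Å. I follow the fused edge. At the saddle point, where C9 of case A meets C3, H9···H8 is down to 1.63 Å. Then I check the frame around the bond. The angle C9-C2-C6 of case A reads 122° at the saddle point, against 121° in the first minimum and 121° in the second minimum. C2-C6 of case A goes from 1.49 Å in the first minimum to 1.51 Å in the transition state and to 1.49 Å in the second minimum.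

Case B is next, with the same drill. Going through the plane brings C18 of case B past C13 and C11 past C12. In the first minimum the angle between the two ring planes of case B is about 45°, at the transition state 4°, in the second minimum about 50°. I check its fused edge. Where C18 of case B passes C13, O15···H13 closes to 2.06 Å in the transition state. That is all the geometry I need. The potential was trained to match ωB97M-V in def2-TZVPD. I turn to the energies. Gas-phase electronic energy is meant, measured from the starting form. I read a saddle point 19.1 kcal/mol above the start for case A and a 4.4 kcal/mol barrier for case B. Each barrier comes from one starting conformer only. Next I compare the ends of each path. End minus start of case A comes to 0.0 kcal/mol, and the two count as level. The end of case B lies 1.1 kcal/mol above the start. I stop at these paths. One way over the top was computed in each molecule, and others may exist. Which molecule carries the higher barrier, and by how much? From case B to case A the barrier goes up by 14.7 kcal/mol.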